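`N#Cc1ccc([C:4]#[N+:5][S-:8])cc1.CS[CH:6]=[CH2:7]>>CS[C@@H:6]1[S:8][N:5]=[C:4](c2ccc(C#N)cc2)[CH2:7]1`

`Fc1ccccc1[C:4]#[N+:5][S-:8].CS[CH:6]=[CH2:7]>>CS[C@H:6]1[S:8][N:5]=[C:4](c2ccccc2F)[CH2:7]1`

One class holds both reactions shown: taken from left to right as drawn, either one is a 1,3-dipolar cycloaddition of a nitrile sulfide to an alkene.

The 4-cyanophenyl member and the 2-fluorophenyl member take the same alkene as partner: C6 double-bonded to C7, a methylsulfanyl group on C6, and C7 a methylene end. Each also brings the same three-atom unit to that alkene, C4 triple-bonded to N5 and N5 bonded to S8, with a formal plus charge on N5 and a formal minus charge on S8. On the left-hand side of each member these two molecules stand apart. On the right-hand side stands one neutral molecule built around a five-membered ring of three carbons, one nitrogen and one sulfur. Going round that ring on the drawing, C4 is bonded to N5, N5 to S8, S8 to C6, C6 to C7 and C7 to C4. Two bonds are new on the right: C4-C7 forms, and S8-C6 forms. No bond is gone outright. C4-N5, drawn triple on the left, is drawn double on the right, and C7-C6 drops to a single bond.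

The one group that is changed is the aryl ring on C4, and on both sides of the arrow it sits directly on an atom whose bonds change. In the 4-cyanophenyl member that ring carries a cyano group on the ring carbon opposite the one bonded to C4. In the 2-fluorophenyl member it carries a fluorine on the ring carbon next to the one bonded to C4.

Which member has the lower, that is the more negative, reaction energy is said only for differences above 1.0 kcal/mol; the reaction energies compared are electronic ones, from the single level B3LYP-D3(BJ)/def2-SVP; both reaction energies are defined alike: the difference between the separate, relaxed molecules of the two sides, with the left-hand side subtracted; structures are not part of the comparison: reactants and products are the gas-phase ones in both media.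

In the gas phase the 4-cyanophenyl member shows a reaction energy of -47.9 kcal/mol, the 2-fluorophenyl member one of -45.1 kcal/mol; the two differ by 2.8 kcal/mol, with the 4-cyanophenyl member the lower.

In a conductor-like polarizable continuum model of acetonitrile the reaction energy of the 4-cyanophenyl member is -46.3 kcal/mol and that of the 2-fluorophenyl member -42.7 kcal/mol; the 4-cyanophenyl member's reaction energy is the lower of the two, by 3.6 kcal/mol.

Run the 2-fluorophenyl member's reaction forwards and the 4-cyanophenyl member's backwards, on paper: the energy of that exchange is the 2-fluorophenyl member's reaction energy less the 4-cyanophenyl member's.

As the medium changes, the 4-cyanophenyl member's reaction energy shifts by +1.6 kcal/mol, the 2-fluorophenyl member's by +2.4 kcal/mol; the difference reads +2.8 kcal/mol in the gas phase and +3.6 kcal/mol in the conductor-like model of acetonitrile and so changes by 0.8 kcal/mol.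

The count for this class covers 1,131 pairs built from 621 reactions: a reaction energy shifts by 2.7 kcal/mol in the median, a difference by 0.8 kcal/mol (sizes only); eight in ten differences change by 1.6 kcal/mol at most; for the 879 pairs that can be ranked in the gas phase, the ranking in the conductor-like model of acetonitrile is the same in 811, reversed in 2 and too close to call in 66; this pair is part of that count.

For a pair of the class that was not counted, estimate the difference in the conductor-like model of acetonitrile by the one in the gas phase; eight times out of ten the two lie within 1.6 kcal/mol; in 811 of the 879 ranked pairs the lower member stays the same; for a single reaction energy the median shift is 2.7 kcal/mol, two times the difference's 0.8 kcal/mol or more; the accuracy of the continuum model is not what these counts test.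

This pair's own difference changes by 0.8 kcal/mol between the two settings, within the rule's 1.6 kcal/mol; the 4-cyanophenyl member stays the lower member, in the gas phase and in the conductor-like model of acetonitrile.

How often such an estimate holds was counted on some computed cases of the class; for further cases it may hold less often.

With the geometries unchanged, a better level, ωB97M-V/def2-TZVP, gives gas-phase reaction energies of -55.5 kcal/mol for the 4-cyanophenyl member and -52.2 kcal/mol for the 2-fluorophenyl member.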